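Bonds to sort out in `CC(=O)[N-:7]/[N+:9](C)=[N:8]/C(F)F.CS[C:5]#[CH:3]>>CS[C:5]1=[CH:3][N:8](C(F)F)[N:9](C)[N:7]1C(C)=O`: N8-C3 and N7-C5 form, and the drawing breaks no bond outright.

As drawn, from left to right, this step is a 1,3-dipolar cycloaddition of an azimine to an alkyne.

The azimine is an open chain of three nitrogens, N7, N9 and N8. N7 is the terminal nitrogen with the formal minus charge, and it carries an acetyl group. N9, the central nitrogen, has the formal plus charge and a methyl group, and it is double-bonded to N8. N8 carries a difluoromethyl group. In the alkyne, C3 is the terminal carbon and bears a hydrogen, while C5 bears the methylthio group through sulfur. The new N8-C3 bond joins the nitrogen with the difluoromethyl group to the hydrogen-bearing carbon. The new N7-C5 bond joins the acetyl-bearing nitrogen to the sulfur-bearing carbon. N8-N9 drops to a single bond in the product, and C3-C5 is drawn there as a double bond. The product has a five-membered ring of C5, C3, N8, N9 and N7, and its drawing carries no formal charges.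

As its zero a barrier has the separated molecules; barriers are told in electronic energy, at B3LYP-D3(BJ)/def2-SVP; a solvent model enters by single points alone, on the geometries optimised in the gas phase. The barrier of this step is 8.4 kcal/mol in a conductor-like polarizable continuum model of acetonitrile, 7.3 kcal/mol in the SMD (solvation model based on density) continuum model of acetonitrile; the shift with the change of model is -1.1 kcal/mol. In the class as counted, 418 steps, the same change of model shifts the barrier by -1.0 kcal/mol in the median, and by -1.5 kcal/mol to -0.5 kcal/mol in eight of ten; this step belongs to those counted and lies within that span. With a further step of the class in view, the estimate of the barrier in the SMD model of acetonitrile is the value in the conductor-like model of acetonitrile less 1.0 kcal/mol; that estimate has a margin of 0.5 kcal/mol (so far does the span reach from its median); what the margin covers is the shift's spread among the counted steps, not a model's error. On the present step 8.4 kcal/mol less 1.0 kcal/mol comes out at 7.4 kcal/mol, and the calculation in the SMD model of acetonitrile has 7.3 kcal/mol, and that leaves 0.1 kcal/mol, inside the margin; without the 1.0 kcal/mol of the rule the gap is 1.1 kcal/mol. On the same geometries the more reliable ωB97M-V/def2-TZVP puts this step's gas-phase barrier 7.4 kcal/mol higher than B3LYP-D3(BJ)/def2-SVP does.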